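`CC(C)(C)[S-:9].CO[CH2:3][Br:8]`

Two bonds to deal with. S9-C3 forms. C3-Br8 breaks. That is the whole list, and I write it down so I stay honest about it.

Now the structures. The sulfur partner is `CC(C)(C)[S-:9]`. S9 carries the negative charge and sits on a carbon that bears three methyl groups. The carbon partner is `CO[CH2:3][Br:8]`. C3 is a methylene carbon. On one side it holds Br8, on the other an oxygen that carries a methyl group. The products are `CO[CH2:3][S:9]C(C)(C)C` and `[Br-:8]`. I check the bookkeeping. The charge begins on S9 and ends on Br8. C3 keeps its two hydrogens and its oxygen. Nothing else in either molecule is redrawn. Good.

What is open? Where along the path does the transition state lie? How high is the barrier? Does the bond change run in one stage or in several? How far along is each of the two bonds when its change is at the midpoint? I answer none of these from the drawing. I walk the path and look.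

I need my yardsticks fixed. For the bonds, bond orders are Wiberg bond orders in the IAO basis and charges are IAO charges. For the energies, barriers are counted from the complex of the two partners; the geometries were optimised in that medium too; unless something else is named they are given in electronic energy, in a conductor-like polarizable continuum model of acetonitrile, at B3LYP-D3(BJ)/ma-def2-SVP (with p functions on hydrogen).

I start at the reactant end and look at the two distances around C3. 1% into the stretch of the path in which the bonds change, the electronic energy at B3LYP-D3(BJ)/ma-def2-SVP (with p functions on hydrogen) in a conductor-like polarizable continuum model of acetonitrile stands at 2.0 kcal/mol above the complex of the two partners; S9-C3 is 3.32 Å long (bond order 0.05), C3-Br8 is 2.15 Å long (0.74).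

I note those values and move on. The next thing to find is the top. In the calculation, the transition state lies at 22% of the stretch of the path in which the bonds change. I want the same two distances and bond orders at that place. 22% into the stretch of the path in which the bonds change, the electronic energy at B3LYP-D3(BJ)/ma-def2-SVP (with p functions on hydrogen) in a conductor-like polarizable continuum model of acetonitrile stands at 2.8 kcal/mol above the complex of the two partners; S9-C3 is 3.07 Å long (bond order 0.14), C3-Br8 is 2.39 Å long (0.51). As for how to call such a saddle point, judged by how far the bond changes have come, the transition state is early.

Now the height. The path's own level gives a 2.8 kcal/mol barrier in electronic energy above the complex of the two partners at B3LYP-D3(BJ)/ma-def2-SVP (with p functions on hydrogen) in a conductor-like polarizable continuum model of acetonitrile. On the same geometries, a second functional yields a 5.1 kcal/mol barrier in electronic energy above the complex of the two partners at ωB97M-V/def2-TZVP//B3LYP-D3(BJ)/ma-def2-SVP (with p functions on hydrogen) in a conductor-like polarizable continuum model of acetonitrile.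

Next question, the shape of the bond change. I ask whether anything interrupts it between the two ends. The computed answer is that along the path the bonds change in one stage.

Then the midpoints, one bond at a time. For the bond to bromine, C3-Br8 is half changed at 29% of the stretch of the path in which the bonds change. For the bond to sulfur, S9-C3 is half changed at 55% of that stretch. I leave those two statements as they stand.

One place is left, the product end. There I look at S9 and C3 again, at where Br8 now stands, and at the energy. 98% into the stretch of the path in which the bonds change, the electronic energy at B3LYP-D3(BJ)/ma-def2-SVP (with p functions on hydrogen) in a conductor-like polarizable continuum model of acetonitrile stands at 23.4 kcal/mol below the complex of the two partners; S9-C3 is 2.02 Å long (bond order 0.89), C3-Br8 is 3.26 Å long (0.02).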